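Exam question: what path does the reaction `C[C:5]#[N+:4][CH2-:3].COC[C:8]1=[CH:9]CCC1>>COC[C@:8]12CCC[C@H:9]1[C:5](C)=[N:4][CH2:3]2` take, and how high is its barrier?

Two bonds have to be made, C5-C9 and C3-C8, and as drawn no bond has to be broken; C9-C8 drops to a single bond. In `C[C:5]#[N+:4][CH2-:3]` the atoms C3, N4 and C5 form a chain: C3 is the methylene end with the formal negative charge, N4 in the middle holds the formal positive charge, and C5, joined to N4 by a triple bond, carries the methyl group. The second reactant `COCC1=CCCC1` holds a five-membered ring with one double bond in it. In the labelled form `COC[C:8]1=[CH:9]CCC1`, that double bond joins C8, which carries the methoxymethyl group, to C9, which carries one hydrogen. So C5 has to bind C9 and C3 has to bind C8: the two ends of the chain go to the two alkene carbons. The product `COC[C@:8]12CCC[C@H:9]1[C:5](C)=[N:4][CH2:3]2` has two five-membered rings that share one bond. The new ring holds C3, N4, C5, C9 and C8, with C5 doubly bonded to N4 and still carrying its methyl group, while C8 now has four carbon neighbours.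

As drawn, from left to right, this step is a 1,3-dipolar cycloaddition of a nitrile ylide to an alkene.

Energies and bond orders come next. The level is B3LYP-D3(BJ)/def2-SVP in the gas phase, the energies are given in electronic energy and a barrier is counted from the complex of the two partners, unless something else is named. By bond order is meant the Wiberg bond order in the IAO basis, by charge the IAO charge. Now the path is followed from the reactant end.

Where does the transition state lie? The transition state comes at 37% of the stretch of the path in which the bonds change. How far have the bond changes come there? Judged by how far the bond changes have come at the transition state, 22% on average (under 40% early, over 60% late), the transition state is early; the per cent of the stretch says where it lies on the way, which is another measure. Which of C5-C9 and C3-C8 has come further at that point? At the transition state, C5-C9 and C3-C8 are about equally far along. How high does the transition state stand? The climb comes out as a barrier of 8.5 kcal/mol above the complex of the two partners, in electronic energy at B3LYP-D3(BJ)/def2-SVP in the gas phase. Beside it stands a barrier of 10.7 kcal/mol above the complex of the two partners, in electronic energy at ωB97M-V/def2-TZVP//B3LYP-D3(BJ)/def2-SVP in the gas phase.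

The next atoms to look at are C5 and C9, and C3 and C8. 49% into the stretch of the path in which the bonds change, the electronic energy at B3LYP-D3(BJ)/def2-SVP in the gas phase stands at 6.5 kcal/mol above the complex of the two partners; C5-C9 is 2.28 Å long (bond order 0.39), C3-C8 is 2.37 Å long (0.37). Do C5-C9 and C3-C8 change together or one after the other? Along the path C5-C9 and C3-C8 change together. The path runs in one stage.

Then C5-C9 and C3-C8 are read once again. 99% into the stretch of the path in which the bonds change, the electronic energy at B3LYP-D3(BJ)/def2-SVP in the gas phase stands at 49.0 kcal/mol below the complex of the two partners; C5-C9 is 1.70 Å long (bond order 0.92), C3-C8 is 1.69 Å long (0.92). The path goes on beyond the point at 99% of that stretch: the energy there is still 16.9 kcal/mol above the minimum at the product end of the path. The calculation gives a reaction energy that comes to -65.9 kcal/mol between the minima at the two ends of the path, in electronic energy at B3LYP-D3(BJ)/def2-SVP in the gas phase. On the same geometries the more reliable ωB97M-V/def2-TZVP gives this step a reaction energy of -73.5 kcal/mol.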